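`Fc1ccc([C:8]#[N+:7][O-:2])cc1.CS[C:5]#[C:4]C`

The ring in which the bonds change has five atoms at the saddle point, C8, N7, O2, C4 and C5, and these labels belong to the reaction as drawn: `Fc1ccc([C:8]#[N+:7][O-:2])cc1.CS[C:5]#[C:4]C>>CS[c:5]1[c:8](-c2ccc(F)cc2)[n:7][o:2][c:4]1C`.

The step drawn here, read from left to right, is a 1,3-dipolar cycloaddition of a nitrile oxide to an alkyne.

What is the first molecule? It is a nitrile oxide, with a chain that runs from C8 through N7 to O2. C8 is triple-bonded to N7, N7 bears a formal positive charge, and O2, singly bonded to N7, bears a formal negative charge. C8 carries a phenyl ring, and that ring has a fluorine atom para to C8.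

What is the second molecule? It is an alkyne whose triple bond joins C5 and C4. C5 carries a methylthio group, attached through sulfur, and C4 carries a methyl group. Neither alkyne carbon bears hydrogen.

Which new bonds appear? Two bonds form, and each joins the two molecules. C8-C5 forms between the nitrile oxide carbon and the sulfur-bearing alkyne carbon. O2-C4 forms between the oxygen and the methyl-bearing alkyne carbon.

What becomes of the bonds already present? C8-N7, triple in the nitrile oxide, becomes a double bond. C5-C4, triple in the alkyne, becomes a double bond as well. N7-O2 is drawn as a single bond on both sides.

What does the product hold? It holds a new five-membered ring of three carbons, one nitrogen and one oxygen, with N7 and O2 free of formal charge. The fluorinated phenyl ring stands on C8, the methylthio group on C5 and the methyl group on C4.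

Both barriers count from the separated molecules, at B3LYP-D3(BJ)/def2-SVP in the gas phase, with geometries and harmonic frequencies of that level; in this class two molecules meet at the saddle point.

Vibrations keep half a quantum each even at absolute zero: the zero-point energy; its change on the way to the saddle point goes into the barrier.

This reaction's barrier: 10.2 kcal/mol in electronic energy, 10.7 kcal/mol with zero-point energy; the correction is +0.5 kcal/mol.

118 reactions counted for the class: a median correction of +0.6 kcal/mol, four in five between +0.3 kcal/mol and +1.0 kcal/mol.

Among these reactions a correction of +0.6 kcal/mol brought the electronic barrier to the one with zero-point energy, within a margin of 0.4 kcal/mol, in at least four cases in five.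

Here: 10.2 kcal/mol plus 0.6 kcal/mol makes 10.8 kcal/mol, against 10.7 kcal/mol computed: 0.1 kcal/mol apart, inside the margin.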